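Which bonds change when a chloroketene adds to an aldehyde in `O=[C:5]=[CH:9]Cl.FC(F)[CH:3]=[O:4]>>O=[C:5]1[C@@H:9](Cl)[C@@H:3](C(F)F)[O:4]1`, and how high is the barrier of this step? The ketene is a chain of three atoms, oxygen, C5 and C9, joined by two double bonds, with C5 in the middle. C9 carries one chlorine and one hydrogen, while C5 carries nothing beyond C9 and that oxygen. The aldehyde has C3 doubly bonded to O4, and C3 also carries one hydrogen and the difluoromethyl group, whose two fluorines stand one atom removed from C3. O4 has no other neighbour. No atom in either reactant bears a formal charge.

The product as drawn contains every atom of both reactants, and nothing leaves. C9 is joined to C3, C3 to O4, O4 to C5 and C5 back to C9, so a ring closes. That ring is four-membered, with three carbons and one oxygen, and it is a lactone. The oxygen from the ketene stays outside the ring as the carbonyl oxygen on C5, which now bears two oxygens. C3 and C9 each end with four single bonds, and the drawing fixes the configuration at both. C3 keeps its hydrogen and the difluoromethyl group, and C9 keeps its hydrogen and chlorine, so these groups become substituents on neighbouring ring carbons. Two bonds form, C9-C3 and C5-O4, and none breaks as drawn. C9-C5 drops to a single bond, and C3-O4 drops to a single bond.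

How high is the barrier to this closure? Energies are electronic, at B3LYP-D3(BJ)/def2-SVP; the barrier is counted from the complex of the two partners; each number in a solvent rests on single points at the gas-phase geometries and is set against the gas phase; 0.5 kcal/mol or less counts as about the same. The calculation gives a barrier of 25.6 kcal/mol in the gas phase. With the conductor-like model, acetonitrile raises the barrier by 0.4 kcal/mol; toluene raises it by 0.2 kcal/mol: both count as about the same as in the gas phase. With SMD, acetonitrile leaves the barrier unchanged to the tenth of a kcal/mol; toluene leaves it unchanged to the tenth of a kcal/mol: both count as about the same as in the gas phase. The conductor-like model and SMD lie within 0.5 kcal/mol of each other in the barrier, for each solvent. The charges are IAO charges. The labelled atoms are C5 and C9 of the ketene and C3 and O4 of the aldehyde; at them C9-C3 and C5-O4 form, and C9-C5 and C3-O4 drop to single bonds. Signs aside, the labelled atoms bear 0.16 e less charge at the transition state than at the reactant end of the path. Of every 100 steps computed alike whose labelled atoms bear over 0.10 e less charge, signs aside, at the transition state, acetonitrile in the conductor-like model lowers the barrier in 31, leaves it about the same in 36 and raises it in 33: this step is one of the 36 with about the same barrier; in SMD acetonitrile leaves this step's barrier about the same.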